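Start with the groups on and next to the reacting atoms in this drawing: `N#C[C:5]1=[CH:1][CH:8]=[CH:2]C1.C[C:7](c1ncco1)=[S:3]>>C[C@:7]1(c2ncco2)[C@@H:2]2C[C@@:5](C#N)([CH:1]=[CH:8]2)[S:3]1`. The step drawn here, read from left to right, is a hetero-Diels-Alder reaction of a diene with a thiocarbonyl compound. The diene is `N#C[C:5]1=[CH:1][CH:8]=[CH:2]C1`, a five-membered carbon ring in which C1-C5 and C2-C8 are the two double bonds and C8-C1 is the single bond between them. C5, one end of the diene, carries the cyano group. C2, the other end, carries a hydrogen. A methylene carbon stands next to both ends and closes the ring between them. The thiocarbonyl compound is `C[C:7](=[S:3])c1ncco1`, with C7 double-bonded to S3. C7 carries a methyl group and an oxazole ring, attached through the oxazole carbon that lies between the ring oxygen and the ring nitrogen. Two bonds form: C2-C7 joins the hydrogen-bearing end of the diene to the thiocarbonyl carbon, and C5-S3 joins the cyano-bearing end to sulfur. C7-S3 drops to a single bond. C1-C5 and C2-C8 each drop to a single bond, and C8-C1 rises to a double bond. In the product, `C[C@@:7]1(c2ncco2)[S:3][C@:5]2(C#N)[CH:1]=[CH:8][C@H:2]1C2`, the new C7 and S3 link forms a bridge between C2 and C5. C5 now bears the cyano group and S3, while C7 bears the methyl group, the oxazole ring, C2 and S3. On geometries from B3LYP-D3(BJ)/def2-SVP throughout: electronic energies in the gas phase, with barriers from the separated molecules. 18.4 kcal/mol at B3LYP/def2-SVP, 6.3 kcal/mol at B3LYP-D3(BJ)/def2-SVP: this step's barrier moves by -12.1 kcal/mol between the two. In its class 148 steps are computed alike, median move -12.4 kcal/mol; eight of ten moves range from -14.7 kcal/mol to -9.6 kcal/mol: this step lies inside that span. For a next step of this class computed alike, add the class's median to its barrier at B3LYP/def2-SVP and allow 2.8 kcal/mol either way for the barrier at B3LYP-D3(BJ)/def2-SVP: for eight of ten or more of the counted steps the allowance was enough. If nothing is added, this step's barrier at B3LYP/def2-SVP is 12.1 kcal/mol off the one at B3LYP-D3(BJ)/def2-SVP; once the median is added the distance is 0.3 kcal/mol (the sum: 6.0 kcal/mol): within the allowance. The 148 steps counted include this step.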